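Which bonds change when the ring in this step gives up its two nitrogen atoms, and which molecules stand on each side? In the drawing `CC(=O)O[C:2]1=[CH:1][C@@H:7](C)[N:3]=[N:9][CH2:6]1>>CC(=O)O[C:2](/[CH:1]=[CH:7]\C)=[CH2:6].[N:3]#[N:9]`, a methyl group sits on C7, C6 is a methylene, and an acetoxy group sits on C2, the ring carbon next to C6. The step drawn here, read from left to right, is a retro-Diels-Alder loss of dinitrogen from a 3,6-dihydropyridazine to a diene. The reactant is a six-membered ring of four carbons and two nitrogens, with one carbon-carbon double bond and one nitrogen-nitrogen double bond. The oxygen of the acetoxy group is attached to C2, one end of the carbon-carbon double bond, and C7 is a stereocentre as drawn. Two bonds break: C7-N3 and C6-N9. The ring is then open, and the two nitrogen atoms form a molecule of their own, dinitrogen, in which N9-N3 rises to a triple bond. Among the carbons, C7-C1 rises to a double bond, C2-C6 rises to a double bond, and C1-C2 drops to a single bond. The other product is an open-chain diene, with C6 as its methylene end and the acetoxy group on C2. Its C7-C1 double bond is drawn cis, with the methyl group and C2 on the same side, and the stereocentre at C7 is gone. Energies, geometries and harmonic frequencies alike come from B3LYP-D3(BJ)/def2-SVP, gas phase; the two reaction energies told here are taken between the separate, relaxed molecules of the two sides, as the product side's energy less the reactant side's; throughout this class one molecule becomes two; 298.15 K, every species an ideal gas at 1 atm. This step's reaction energy: -29.8 kcal/mol in electronic energy, -45.0 kcal/mol in free energy; the correction is -15.2 kcal/mol. One molecule ends as two, so vibration has turned into free motion: the entropy term alone comes to -13.1 kcal/mol; zero-point energy and thermal enthalpy make up the other -2.1 kcal/mol of the correction. Taking every class together, over 8,144 computed steps in which one molecule becomes two, none larger than 24 non-hydrogen atoms, the corrections centre on a median of -15.1 kcal/mol, with four in five between -17.1 kcal/mol and -13.3 kcal/mol; for a step whose class is not counted, that gives: electronic reaction energy less 15.1 kcal/mol, margin 2.0 kcal/mol. That margin comes from the steps counted, most of which lose a small molecule, and does not hold for every class: many steps that split a molecule take off about 18 kcal/mol. -14.8 kcal/mol is the median correction of 345 counted steps of this one class; four in five of them lie from -15.4 kcal/mol to -14.1 kcal/mol; this step lies inside that range. With the class known, take 14.8 kcal/mol off a further step's electronic reaction energy to get the one in free energy, with a margin of 0.7 kcal/mol (how far that range reaches from its median); such a margin covers the correction alone and says nothing of how accurate either reaction energy is. Here the rule by the count of molecules yields -44.9 kcal/mol and the calculation -45.0 kcal/mol: a gap of 0.1 kcal/mol, inside that rule's margin of 2.0 kcal/mol. With the class known, -29.8 kcal/mol less 14.8 kcal/mol comes to -44.6 kcal/mol, which leaves 0.4 kcal/mol to the computed -45.0 kcal/mol, inside the class's margin of 0.7 kcal/mol; of the two the rule by the count of molecules lands nearer.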